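In `O=C1CC[N+:6](=[CH2:8])[N-:3]1.C[C:1]#[C:9]c1ccccc1Cl>>C[C:1]1=[C:9](c2ccccc2Cl)[CH2:8][N:6]2CCC(=O)[N:3]21`, the cyclic reactant offers a chain of three reacting atoms: the methylene end C8, then N6 with the formal positive charge, then N3 with the formal negative charge. That reactant is a five-membered ring holding a carbonyl group and two methylene groups. N3 is bonded to the carbonyl carbon, and N6 to a ring methylene group. On the alkyne, C1 bears a methyl group and C9 a chlorophenyl group, with the chlorine ortho to the triple bond. The product has two new bonds, C8-C9 and N3-C1. C8-N6 drops to a single bond, and C9-C1 is drawn as a triple bond on the left and as a double bond on the right.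

As drawn, from left to right, this step is a 1,3-dipolar cycloaddition of an azomethine imine to an alkyne.

The saddle point of this step and the minima on both sides were optimised at B3LYP-D3(BJ)/def2-SVP in the gas phase; the other levels are single points on those structures. How high is the barrier at the level of the optimisation? What do the other levels give for this saddle point, and how far do their numbers stand from that one?

Unless something else is named, barriers are counted from the separated molecules and given in electronic energy, in the gas phase, at B3LYP-D3(BJ)/def2-SVP. The level of the optimisation itself yields a 2.8 kcal/mol barrier at B3LYP-D3(BJ)/def2-SVP in the gas phase, in electronic energy, above the separated molecules. The first of the single points arrives at a 13.9 kcal/mol barrier at B3LYP/6-31G(d)//B3LYP-D3(BJ)/def2-SVP in the gas phase, in electronic energy, above the separated molecules. The second single point returns a 6.6 kcal/mol barrier at M06-2X/6-311+G(d,p)//B3LYP-D3(BJ)/def2-SVP in the gas phase, in electronic energy, above the separated molecules. A third brings a 7.7 kcal/mol barrier at ωB97M-V/def2-TZVP//B3LYP-D3(BJ)/def2-SVP in the gas phase, in electronic energy, above the separated molecules. The fourth closes the series with a 5.3 kcal/mol barrier at ωB97X-D/def2-SVP//B3LYP-D3(BJ)/def2-SVP in the gas phase, in electronic energy, above the separated molecules.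

Now the reaction energies, taken in the same order of levels. For the conversion of the two reactants into the bicyclic product, the optimisation's own level has a -60.0 kcal/mol reaction energy at B3LYP-D3(BJ)/def2-SVP in the gas phase, in electronic energy, between the separate, relaxed molecules of the two sides. The first single point has a -48.5 kcal/mol reaction energy at B3LYP/6-31G(d)//B3LYP-D3(BJ)/def2-SVP in the gas phase, in electronic energy, between the separate, relaxed molecules of the two sides. The second comes to a -56.8 kcal/mol reaction energy at M06-2X/6-311+G(d,p)//B3LYP-D3(BJ)/def2-SVP in the gas phase, in electronic energy, between the separate, relaxed molecules of the two sides. The third yields a -58.3 kcal/mol reaction energy at ωB97M-V/def2-TZVP//B3LYP-D3(BJ)/def2-SVP in the gas phase, in electronic energy, between the separate, relaxed molecules of the two sides. The fourth returns a -67.0 kcal/mol reaction energy at ωB97X-D/def2-SVP//B3LYP-D3(BJ)/def2-SVP in the gas phase, in electronic energy, between the separate, relaxed molecules of the two sides.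

How far, then, does each barrier stand from the one at the level of the optimisation? For the first single point, from B3LYP-D3(BJ)/def2-SVP to B3LYP/6-31G(d)//B3LYP-D3(BJ)/def2-SVP the barrier, counted from the separated molecules, rises by 11.1 kcal/mol; both barriers are in electronic energy in the gas phase. For the second, from B3LYP-D3(BJ)/def2-SVP to M06-2X/6-311+G(d,p)//B3LYP-D3(BJ)/def2-SVP the barrier, counted from the separated molecules, rises by 3.8 kcal/mol; both barriers are in electronic energy in the gas phase. For the third, from B3LYP-D3(BJ)/def2-SVP to ωB97M-V/def2-TZVP//B3LYP-D3(BJ)/def2-SVP the barrier, counted from the separated molecules, rises by 4.9 kcal/mol; both barriers are in electronic energy in the gas phase. For the fourth, from B3LYP-D3(BJ)/def2-SVP to ωB97X-D/def2-SVP//B3LYP-D3(BJ)/def2-SVP the barrier, counted from the separated molecules, rises by 2.5 kcal/mol; both barriers are in electronic energy in the gas phase.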